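`C[O-:6].CC1(C)[CH2:1][O:8]1`

The forecaster thought at once of a backside substitution. It reasoned that the anionic oxygen O6 would approach the ring carbon C1 from the side opposite the ring oxygen O8. It pictured the leaving oxygen as remaining tied to the rest of the molecule through the other ring carbon.

What do the drawn structures say by themselves? Partner A is `C[O-:6]`, which bears O6, and partner B is `CC1(C)[CH2:1][O:8]1`, which bears C1 and O8. In `CC1(C)[CH2:1][O:8]1` the ring has three members, and the two methyl groups stand on the ring carbon that is not C1. C1 is a methylene carbon. O6-C1 forms and C1-O8 breaks, which leaves the open-chain alkoxide `C[O:6][CH2:1]C(C)(C)[O-:8]` with the negative charge on O8.

How high would the climb be? The forecaster reasoned that the small ring would weaken the carbon-oxygen bond that has to go. It thought that the methyl groups on the neighbouring carbon would leave the approach to C1 open. It argued that the medium should favour the concentrated charge of the free anion over the spread-out charge at the saddle point, so the forecaster expected the climb to be pushed up by the surroundings.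

Where on the way would the saddle point lie? The forecaster expected energy to be released in the step, and it reasoned that this should pull the saddle point toward the starting side. It thought that the tight backside arrangement on a small ring would work the other way. The forecaster concluded that the transition state would be central. It expected the forming bond to be somewhat the longer of the two there.

Now to the optimised geometry, beginning with the bond from the nucleophile. The saddle point has O6-C1 at 2.15 Å at the transition state, against O6-C1 at 1.43 Å at the product end of the path. For this distance, the blind forecast of 2.05 Å for O6-C1 at the transition state came out 0.10 Å too short, which counts as a hit.

What of the ring bond that opens? It starts as C1-O8 at 1.44 Å at the reactant end of the path, and the saddle point shows C1-O8 at 1.77 Å at the transition state. The forecast of 1.95 Å for C1-O8 came out 0.18 Å too long.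

Is the approach a straight line through C1? The three atoms enclose an angle O6-C1-O8 of 161° at the transition state. The structure is a true saddle point with a single imaginary frequency of 565i cm-1. About the motion itself, the path has a single stage.

What does it cost to reach this geometry? An energy needs its convention: the level is ωB97M-V/def2-TZVP//B3LYP-D3(BJ)/ma-def2-SVP (with p functions on hydrogen) in a conductor-like polarizable continuum model of methanol and the energies are given in electronic energy, unless something else is named; a barrier is counted from the separated molecules; the geometries were optimised in that medium too. Splitting the climb into the deformation of each molecule and their mutual attraction, the 0.1 kcal/mol of electronic energy to distort partner A, the 17.4 kcal/mol of electronic energy to distort partner B and the electronic interaction energy of -6.3 kcal/mol between them add up to the barrier of 11.2 kcal/mol in electronic energy above the separated molecules at B3LYP-D3(BJ)/ma-def2-SVP (with p functions on hydrogen) in a conductor-like polarizable continuum model of methanol.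

What part does the medium play in that figure? In the calculation, going from the gas phase to a conductor-like polarizable continuum model of methanol at B3LYP-D3(BJ)/ma-def2-SVP (with p functions on hydrogen), both on the geometries optimised in a conductor-like polarizable continuum model of methanol, in electronic energy, raises the barrier, counted from the separated molecules, by 19.5 kcal/mol.

How high is the climb at the reference level, and what lies beyond it? The product side is reached with a reaction energy in electronic energy between the separate, relaxed molecules of the two sides at ωB97M-V/def2-TZVP//B3LYP-D3(BJ)/ma-def2-SVP (with p functions on hydrogen) in a conductor-like polarizable continuum model of methanol that comes to -27.7 kcal/mol. The approach to the saddle point has a barrier in electronic energy above the separated molecules at ωB97M-V/def2-TZVP//B3LYP-D3(BJ)/ma-def2-SVP (with p functions on hydrogen) in a conductor-like polarizable continuum model of methanol that comes to 10.6 kcal/mol. On that height, the blind forecast of 20.0 kcal/mol for the barrier in electronic energy above the separated molecules at ωB97M-V/def2-TZVP//B3LYP-D3(BJ)/ma-def2-SVP (with p functions on hydrogen) in a conductor-like polarizable continuum model of methanol came out 9.4 kcal/mol too high.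

How is the charge spread on the way? A word on definitions is due here: charges are IAO charges and bond orders are Wiberg bond orders in the IAO basis, at B3LYP-D3(BJ)/ma-def2-SVP (with p functions on hydrogen). The attacking oxygen carries a charge of -1.01 e on O6 at the reactant end of the path and a charge of -0.83 e on O6 at the transition state. The ring oxygen bears a charge of -0.49 e on O8 at the reactant end of the path and a charge of -0.71 e on O8 at the transition state. Counted over whole molecules, partner A has given up 0.22 e of charge at the transition state.

How far have the two bonds come? By bond order, O6-C1 has covered 29% of the way to its product bond order at the transition state, and C1-O8 has covered 40% of the way to its product bond order. In the same measure, on average the two forming and breaking bonds stand at 34% of their change in bond order. As to the place of the saddle point on the way, the blind forecast that the transition state would be central does not hold: this is an early transition state.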